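The drawing shows what sits on each reacting atom: `C/[N:7]=[N+:9](\C)[N-:2]C(=O)C(F)(F)F.O=[N+]([O-])[CH:3]=[CH2:1]>>C[N:7]1[N:9](C)[N:2](C(=O)C(F)(F)F)[C@H:3]([N+](=O)[O-])[CH2:1]1`. As drawn, from left to right, this step is a 1,3-dipolar cycloaddition of an azimine to an alkene. In the azimine, `C/[N:7]=[N+:9](\C)[N-:2]C(=O)C(F)(F)F`, a chain of three nitrogen atoms runs N7, N9, N2. N7 carries a methyl group and is double-bonded to N9. N9, the middle atom, carries a second methyl group and the formal positive charge. N2, at the other end of the chain, carries the formal negative charge and is bonded to the carbonyl carbon of a trifluoroacetyl group. In the alkene, `[CH2:1]=[CH:3][N+](=O)[O-]`, C3 carries the nitro group and one hydrogen, and C1 is a methylene end joined to C3 by the double bond. The methyl-bearing end of the chain bonds to the methylene end: N7-C1 forms. The acylated end bonds to the nitro-bearing carbon: N2-C3 forms. In the same step, N7-N9 drops to a single bond and C1-C3 drops to a single bond. The product, `C[N:7]1[CH2:1][C@@H:3]([N+](=O)[O-])[N:2](C(=O)C(F)(F)F)[N:9]1C`, has a saturated ring of five atoms, made up of N7, N9, N2, C3 and C1, with no formal charge on N9 or N2, and C3 is drawn as a stereocentre. At the saddle point the reacting atoms form a ring of five atoms, and with the nitro group as reference group the transition state is exo. The barriers told here are electronic energies, all at B3LYP-D3(BJ)/def2-SVP; the zero of every barrier is the separated molecules; nothing was optimised in a solvent model: the gas-phase geometries are kept, and the energy in such a model is computed on them as they are. From a conductor-like polarizable continuum model of acetonitrile to the SMD (solvation model based on density) continuum model of acetonitrile this step's barrier goes from 6.6 kcal/mol to 5.2 kcal/mol, a shift of -1.4 kcal/mol with the change of model. In the class as counted, 224 steps, the shift of the barrier has -0.7 kcal/mol as its median and -1.2 kcal/mol to -0.3 kcal/mol as the span of eight in ten; this step, itself counted, lies below that span. As for a further step of this class, take 0.7 kcal/mol off its barrier in the conductor-like model of acetonitrile to estimate the one in the SMD model of acetonitrile; the margin that goes with the estimate is 0.5 kcal/mol (so far does the span reach from its median); that margin is on the change of model alone; with 0.5 kcal/mol of margin on 0.7 kcal/mol, eight cases of ten share the sign of the shift, while its size runs from -1.2 kcal/mol to -0.3 kcal/mol. This step's barrier by the rule is 6.6 kcal/mol less 0.7 kcal/mol, which is 5.9 kcal/mol; in the SMD model of acetonitrile the calculation finds 5.2 kcal/mol; the two lie 0.7 kcal/mol apart, outside the margin; had nothing been taken off, 1.4 kcal/mol would lie between the two. On the same geometries the more reliable ωB97M-V/def2-TZVP puts this step's gas-phase barrier 7.3 kcal/mol higher than B3LYP-D3(BJ)/def2-SVP does.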